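The forecaster thought at once of a four-centre loss of molecular hydrogen from the amidine unit of `[H]/N=[CH:5]/[NH:4]C(N)(N)OC`. That reading starts from what the drawing shows. H5 sits on C5 and H4 sits on N4, and C5 and N4 are directly joined. C5-H5 breaks, N4-H4 breaks, and H4-H5 forms as a new bond. What remains is `COC(N)(N)[N:4]=[C:5]=N`, set free beside `[H][H]`. The four reacting atoms make a ring of four atoms at the transition state.

How did the reasoning go on from there? The forecaster reasoned that an elimination of this type is formally forbidden, so that its barrier would be very high. It reasoned that the two hydrogens would have to be pushed close on the same side of the link between C5 and N4. The saturated carbon on N4, with its two amino groups and its methoxy group, was expected to give almost no electronic help. The forecaster judged the step to cost energy overall, and it concluded from this and from the forbidden character that the transition state would lie late. The bond between the two hydrogens should then be close to complete at the saddle point. The forecaster pictured H4 as the proton-like partner, so that its bond to nitrogen would be stretched, yet not as strongly as the bond from carbon to H5.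

What has to be known to test any of this? The geometry comes before any energy, and the starting lengths come before the saddle point. The optimised minimum has C5-H5 at 1.11 Å at the reactant end of the path and N4-H4 at 1.01 Å. The distance between the two hydrogens is the next thing to ask for. At the saddle point the optimised structure shows H4-H5 at 1.04 Å at the transition state, to be set beside H4-H5 at 0.76 Å at the product end of the path. The blind forecast of 1.05 Å for H4-H5 at the transition state is 0.01 Å longer than the calculated value and counts as a hit. How far has H4 moved from its nitrogen? In the same structure one finds N4-H4 at 1.34 Å. On that distance, the forecast of 1.40 Å for N4-H4 is 0.06 Å longer than the calculated value and counts as a hit. The remaining breaking bond appears as C5-H5 at 1.57 Å.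

Lengths alone do not say how much bonding is left, and a second measure is needed. A definition is due here: by bond order is meant the Wiberg bond order in the IAO basis, by charge the IAO charge, at B3LYP-D3(BJ)/def2-SVP. By that measure the calculation finds H4-H5 with a bond order of 0.35 at the transition state, and for the two breaking bonds the bond order of C5-H5 at the transition state, 0.35, and that of N4-H4, 0.38, are about the same. The link between the heavy atoms is found as N4-C5 with a bond order of 1.53 at the transition state. Counted as a share of each bond's whole change, H4-H5 has covered 35% of the way to its product bond order, while C5-H5 has covered 63% of the way to its product bond order and N4-H4 has covered 58% of the way to its product bond order. By this measure the H4-H5 bond is further from complete than the forecaster expected. On average the three forming and breaking bonds stand at 52% of their change in bond order. Where on the path does the saddle point then stand? The blind forecast that the transition state would be late does not hold: this is a central transition state.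

What about the two hydrogens themselves, one by one? For the hydrogen from carbon there is H5 with a charge of 0.10 e at the reactant end of the path, then H5 with a charge of -0.15 e at the transition state. Its partner from nitrogen is found as H4 with a charge of 0.25 e at the reactant end of the path and as H4 with a charge of 0.23 e at the transition state.

The energy is the last question, and it needs a convention: unless something else is named, an energy here is an electronic energy at ωB97M-V/def2-TZVP on geometries from B3LYP-D3(BJ)/def2-SVP in the gas phase, and a barrier is counted from the minimum at the reactant end of the path. Between the two ends the calculation gives a reaction energy of 31.3 kcal/mol in electronic energy between the minima at the two ends of the path at ωB97M-V/def2-TZVP//B3LYP-D3(BJ)/def2-SVP in the gas phase. How high is the climb to the four-membered ring? The answer computed for this path is a barrier in electronic energy above the minimum at the reactant end of the path at ωB97M-V/def2-TZVP//B3LYP-D3(BJ)/def2-SVP in the gas phase that comes to 95.7 kcal/mol. Against that figure, the blind forecast of 82.0 kcal/mol for the barrier in electronic energy above the minimum at the reactant end of the path at ωB97M-V/def2-TZVP//B3LYP-D3(BJ)/def2-SVP in the gas phase lies 13.7 kcal/mol under the calculated value.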